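`C[N:3]([N:9]=[C:5]=N)[CH3:7]`

Let us read the board. On the left, N3 carries two methyl groups, C7 among them, and a single bond to N9, while N9 has a double bond to C5, the middle carbon of the chain, which ends in a nitrogen bearing its hydrogen: `C[N:3]([N:9]=[C:5]=N)[CH3:7]>>[H]/N=[C-:5]/[N+:9](=[N:3]\C)[CH3:7]`. On the right, C7 sits on N9, which now has a formal plus charge, and C5 has a formal minus charge. So C7-N9 forms and C7-N3 breaks. N3-N9 rises to a double bond, and N9-C5 drops to a single bond. One methyl group moves between two bonded nitrogen atoms.

What would we expect from these structures alone? The forecaster pictured C7 bridging N3 and N9 in a three-center arrangement. It reasoned that a methyl group was a poor migrator in such a shift, having no lone pair or pi system to support the bridge. The forecaster expected N9 to resist a new bond until the double bond between the two nitrogen atoms began to form. It inferred a barrier like those of forbidden-like alkyl shifts on neutral frameworks. The forecaster judged that a product with charges on a small skeleton should lie far above the reactant. The transition state should therefore look like the product and come late. It expected C7-N3 to stretch before C7-N9 tightened. It also expected one stage, with a single transit of the methyl group and no second event.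

Now we turn to the calculation, and we begin by fixing our terms: unless something else is named, an energy here is an electronic energy at B3LYP-D3(BJ)/def2-SVP in the gas phase, and a barrier is counted from the minimum at the reactant end of the path. Bond orders are Wiberg bond orders in the IAO basis.

Let us watch C7 and its two bonds, C7-N9 and C7-N3. The calculation finds that at 26% of the stretch of the path in which the bonds change the electronic energy at B3LYP-D3(BJ)/def2-SVP in the gas phase is 70.3 kcal/mol above the minimum at the reactant end of the path, with C7-N9 at 2.04 Å (bond order 0.06), C7-N3 at 1.86 Å (0.83).

Where does the transition state lie? The transition state lies at 63% of the stretch of the path in which the bonds change. The blind forecast that the transition state would be late does not hold: the two forming and breaking bonds have made 56% of their change in bond order at the transition state, on average: by that measure (under 40% early, over 60% late) it is central; where it lies on the way, in per cent of the stretch, is another measure.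

How high does the path go? The calculation gives a barrier in electronic energy above the minimum at the reactant end of the path at ωB97M-V/def2-TZVP//B3LYP-D3(BJ)/def2-SVP in the gas phase that comes to 94.8 kcal/mol. Beside it stands a barrier in electronic energy above the minimum at the reactant end of the path at B3LYP-D3(BJ)/def2-SVP in the gas phase that comes to 93.6 kcal/mol. The blind forecast of 55.0 kcal/mol for the barrier in electronic energy above the minimum at the reactant end of the path at B3LYP-D3(BJ)/def2-SVP in the gas phase was 38.6 kcal/mol too low.

Do C7-N3 and C7-N9 change together or one after the other? C7-N3 reaches half of its change at 56% of the stretch of the path in which the bonds change, and C7-N9 reaches half of its change at 63% of that stretch. The blind forecast that C7-N3 would change before C7-N9 along the path has the numbers leaning in its favor: they put C7-N3 ahead, though not by enough on every measure for a firm call.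

Now for the course of the change as a whole. The forecast that the path would run in one stage holds: along the path the bonds change in one stage.

We return to C7-N9 and C7-N3: at 99% of the stretch of the path in which the bonds change the electronic energy at B3LYP-D3(BJ)/def2-SVP in the gas phase is 74.8 kcal/mol above the minimum at the reactant end of the path, with C7-N9 at 1.58 Å (bond order 0.87), C7-N3 at 2.13 Å (0.05). At 99% of that stretch the path is not yet at its end: the energy there lies 38.2 kcal/mol above the minimum at the product end of the path. Next comes a reaction energy of 36.6 kcal/mol in electronic energy between the minima at the two ends of the path at B3LYP-D3(BJ)/def2-SVP in the gas phase.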